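`CC(=O)[N-:3]/[N+:9](C)=[N:2]/C.C/[CH:6]=[CH:4]/OC(F)(F)F`

Which bonds between N2, N3, N9, C4 and C6 have to be made and broken in `CC(=O)[N-:3]/[N+:9](C)=[N:2]/C.C/[CH:6]=[CH:4]/OC(F)(F)F>>CC(=O)[N:3]1[N:9](C)[N:2](C)[C@@H:4](OC(F)(F)F)[C@@H:6]1C`?

The step drawn here, read from left to right, is a 1,3-dipolar cycloaddition of an azimine to an alkene.

What changes among these atoms? Two bonds form, N2-C4 and N3-C6. None of the bonds breaks outright. N2-N9 drops to a single bond, and C4-C6 drops to a single bond.

What is the azimine as drawn? It is a chain of three nitrogens, N3, N9 and N2. N3 stands at one end, has the formal negative charge and carries an acetyl group. N9 is the central atom, has the formal positive charge and carries a methyl group. It is double-bonded to N2, the other end of the chain, which also carries a methyl group.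

What is the alkene as drawn? Its double bond joins C4 and C6, and its two substituents are drawn trans. C4 carries a hydrogen and the trifluoromethoxy group, attached through oxygen. C6 carries a hydrogen and a methyl group.

Which end of the chain meets which carbon? N2, the end with the methyl group, bonds to C4, the carbon with the trifluoromethoxy group. N3, the end with the acetyl group, bonds to C6, the carbon with the methyl group.

What is new in the product? A saturated five-membered ring of three nitrogens and two carbons has closed, and the formal charges are gone. The transition state of this step has the exo shape. Endo and exo go by the alkene's methyl group here, and not by its ether group.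

Barriers from the separated molecules, in electronic energy, in the gas phase, on geometries optimised at B3LYP-D3(BJ)/def2-SVP.

-0.8 kcal/mol: by so much this step's barrier moves from M06-2X/def2-TZVP, 12.9 kcal/mol, to ωB97M-V/def2-TZVP, 12.1 kcal/mol.

That move has a median of -0.6 kcal/mol in its class (162 steps computed alike) and runs from -1.4 kcal/mol to +0.2 kcal/mol in eight of ten: this step lies inside that span.

What to allow for on a next step of this class computed alike: 0.8 kcal/mol around the barrier at M06-2X/def2-TZVP with the class's median added, as in eight of ten or more of these steps.

For this step the sum is 12.3 kcal/mol and the barrier at ωB97M-V/def2-TZVP 12.1 kcal/mol: 0.2 kcal/mol apart, within the allowance; without the median added the miss is 0.8 kcal/mol; this step is one of the 162 steps counted.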